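Notes to self on what "the barrier" means for one saddle point. Start from the drawing. The nitrile oxide `N#C[C:6]#[N+:4][O-:8]` carries a cyano group on C6, next to N4 with its formal positive charge and O8 with its formal negative charge. The alkene partner `CC(=O)O[C:1]1=[CH:7]CCC1` is a five-membered carbon ring whose double bond joins C1, which bears the acetoxy group, and C7, which bears a hydrogen. C6-C1 forms and O8-C7 forms, C6-N4 drops to a double bond, and C1-C7 drops to a single bond. The reacting atoms make a ring of five atoms at the transition state, and the product `CC(=O)O[C@]12CCC[C@H]1ON=C2C#N` has the new heterocycle fused onto the carbocycle.

The forecaster reasoned that the cyano group makes the dipole strongly electrophilic, while the ester oxygen should push electron density into the alkene. It reasoned that this pairing should keep the barrier low. The forecaster thought that building the carbon-carbon bond at the substituted, acetoxy-bearing end should cost something again. For the reaction energy, the forecaster argued that trading pi bonds for two sigma bonds should release a lot of energy, and it thought that the ring fusion and the quaternary carbon would trim that release.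

Convention before any number: energies are given in electronic energy at ωB97M-V/def2-TZVP//B3LYP-D3(BJ)/def2-SVP in the gas phase, unless something else is named, and a barrier is counted from the separated molecules. For the saddle point the calculation gives a barrier in electronic energy above the separated molecules at ωB97M-V/def2-TZVP//B3LYP-D3(BJ)/def2-SVP in the gas phase that comes to 12.6 kcal/mol. On the height of the climb: the blind forecast of 11.0 kcal/mol for the barrier in electronic energy above the separated molecules at ωB97M-V/def2-TZVP//B3LYP-D3(BJ)/def2-SVP in the gas phase came out 1.6 kcal/mol too low, which counts as a hit. The product side comes out with a reaction energy of -57.1 kcal/mol in electronic energy between the separate, relaxed molecules of the two sides at ωB97M-V/def2-TZVP//B3LYP-D3(BJ)/def2-SVP in the gas phase. The blind forecast of -42.0 kcal/mol for the reaction energy in electronic energy between the separate, relaxed molecules of the two sides at ωB97M-V/def2-TZVP//B3LYP-D3(BJ)/def2-SVP in the gas phase came out 15.1 kcal/mol too high.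

Now the kinds of energy. With zero-point energy, going from electronic energy to electronic energy with zero-point energy at B3LYP-D3(BJ)/def2-SVP in the gas phase moves the barrier, counted from the separated molecules, by 0.0 kcal/mol, which counts as about the same. For the enthalpy, going from electronic energy to enthalpy at B3LYP-D3(BJ)/def2-SVP in the gas phase moves the barrier, counted from the separated molecules, by 0.5 kcal/mol, which counts as about the same. The free energy of activation is the free energy of the saddle point minus that of the starting molecules, thermal and entropy terms included, at a stated temperature and standard state. Here the optimised structures yield a barrier in free energy (harmonic, 1 atm) above the separated molecules at ωB97M-V/def2-TZVP//B3LYP-D3(BJ)/def2-SVP in the gas phase that comes to 24.3 kcal/mol. Treating the low modes after Grimme leaves a barrier in free energy (low modes after Grimme, 1 atm) above the separated molecules at ωB97M-V/def2-TZVP//B3LYP-D3(BJ)/def2-SVP in the gas phase that comes to 24.8 kcal/mol. Changing the standard state as well, I get a barrier in free energy (low modes after Grimme, 1 M) above the separated molecules at ωB97M-V/def2-TZVP//B3LYP-D3(BJ)/def2-SVP in the gas phase that comes to 22.9 kcal/mol.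

Same geometries, other levels: the barrier in electronic energy above the separated molecules in the gas phase, always with the saddle point and the minima on both sides as optimised at B3LYP-D3(BJ)/def2-SVP, comes to 8.9 kcal/mol at B3LYP-D3(BJ)/def2-SVP, 6.7 kcal/mol at B3LYP-D3(BJ)/6-31G(d), 9.7 kcal/mol at PBE0-D3(BJ)/def2-SVP, 11.5 kcal/mol at PBE0-D3(BJ)/def2-TZVP and 12.6 kcal/mol at ωB97M-V/def2-TZVP. Against the geometry's own level, going from B3LYP-D3(BJ)/def2-SVP to B3LYP-D3(BJ)/6-31G(d)//B3LYP-D3(BJ)/def2-SVP, in electronic energy in the gas phase, lowers the barrier, counted from the separated molecules, by 2.2 kcal/mol, and going from B3LYP-D3(BJ)/def2-SVP to PBE0-D3(BJ)/def2-TZVP//B3LYP-D3(BJ)/def2-SVP, in electronic energy in the gas phase, raises the barrier, counted from the separated molecules, by 2.6 kcal/mol.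

Media come at the end. For acetonitrile, going from the gas phase to the SMD (solvation model based on density) continuum model of acetonitrile at B3LYP-D3(BJ)/def2-SVP, in electronic energy, moves the barrier, counted from the separated molecules, by 0.8 kcal/mol, which counts as about the same. For toluene, going from the gas phase to the SMD (solvation model based on density) continuum model of toluene at B3LYP-D3(BJ)/def2-SVP, in electronic energy, raises the barrier, counted from the separated molecules, by 1.5 kcal/mol.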